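`Cl[C:2]#[N+:6][O-:5].O=C1C=C(Br)C(=O)[CH:9]=[CH:1]1`

Start with what is drawn. One molecule is a short linear chain: a chlorine on carbon C2, then nitrogen N6 with a formal positive charge, then oxygen O5 with a formal negative charge. The other is a six-membered ring with two carbonyl groups and two ring double bonds. One double bond carries a bromine. The other, C1-C9, carries only hydrogens, and each of its carbons sits next to a carbonyl group. For naming, partner A is `[O-:5][N+:6]#[C:2]Cl`, which bears C2, O5 and N6, and partner B is `O=C1[CH:1]=[CH:9]C(=O)C(Br)=C1`, which bears C1 and C9.

Two new bonds are needed. C2-C1 forms, O5-C9 forms, and a new ring is fused onto the old one. In the same step C1-C9 drops to a single bond and C2-N6 drops from a triple to a double bond.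

What would one expect from the drawings alone? The forecaster reasoned that the alkene between two carbonyl groups should be hungry for electrons. It thought that the chain would mainly push electrons from its filled orbital into the ring's empty one. The forecaster argued that this should help the carbon-carbon bond to develop early, and it expected that bond to be the shorter and the further developed of the two at the saddle point. The forecaster judged that the bromine would have only a mild influence from the other double bond. It reasoned that chlorine should steady the chain somewhat and that the price of bringing two molecules together would be added to a low electronic barrier.

Now the optimised saddle point, where the reacting atoms form a ring of five atoms. It shows lengths of 2.23 Å for C2-C1 and 2.34 Å for O5-C9 at the transition state. For the carbon-carbon contact, the forecast of 2.20 Å for C2-C1 is 0.03 Å shorter than the calculated value and counts as a hit. The forecast of 2.42 Å for O5-C9 is 0.08 Å longer than the calculated value and counts as a hit.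

How far has each bond come? A word on definitions: the charges are IAO charges and the bond orders are of Wiberg's kind, in the IAO basis, at B3LYP-D3(BJ)/def2-SVP. By that count C2-C1 has covered 27% of the way to its product bond order at the transition state, and O5-C9 has covered 21% of the way to its product bond order. As to which of them has the edge, the blind forecast that C2-C1 would be further along than O5-C9 at the transition state has the numbers leaning in its favour: they put C2-C1 ahead, though not by enough on every measure for a firm call. Overall, this is an early transition state.

Which way do electrons move? The calculation says that partner A has given up 0.06 e of charge at the transition state.

Then the height of the climb. The convention: energies are given in free energy (harmonic, 1 M) at ωB97M-V/def2-TZVP//B3LYP-D3(BJ)/def2-SVP in the gas phase, unless something else is named, and a barrier is counted from the separated molecules. The step has an 18.0 kcal/mol barrier in free energy (harmonic, 1 M) above the separated molecules at ωB97M-V/def2-TZVP//B3LYP-D3(BJ)/def2-SVP in the gas phase. On this number, the blind forecast of 22.0 kcal/mol for the barrier in free energy (harmonic, 1 M) above the separated molecules at ωB97M-V/def2-TZVP//B3LYP-D3(BJ)/def2-SVP in the gas phase lies 4.0 kcal/mol over the calculated value. The fused product is reached with a -35.2 kcal/mol reaction energy in free energy (harmonic, 1 M) between the separate, relaxed molecules of the two sides at ωB97M-V/def2-TZVP//B3LYP-D3(BJ)/def2-SVP in the gas phase.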